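`Oc1c[nH:13][c:4]([NH2:6])n1>>O[C+]1[CH-][NH2+:13][C+:4]([NH-:6])[N-]1` is the first reaction, and `C[C:8](C)=[CH:1][NH:12][CH:2](C)[NH:5]C>>C[C:8](C)(/[CH:1]=[NH+:12]\[CH-:2]C)[NH:5]C` is the second reaction. Which of the two has the higher barrier, the shift of a hydrogen from an amino nitrogen to a ring nitrogen in a small heterocycle or the shift of a methylamino group from one carbon to another along an open chain, and does the answer stay the same from the electronic energy to the free energy?

The reactant of the first reaction, `Oc1c[nH:13][c:4]([NH2:6])n1`, is an imidazole, a ring of five atoms made of three carbons and two nitrogens. One ring carbon bears a hydroxyl group, its neighbour bears a single hydrogen, and next to that carbon stands N13, the ring nitrogen that carries a hydrogen of its own. N13 is bonded to C4, and C4 is bonded in turn to the other ring nitrogen, which carries no hydrogen and completes the ring at the hydroxyl-bearing carbon. Outside the ring C4 bears an amino group, whose nitrogen is N6; one of its two hydrogens is H6. The drawing holds five bonds to hydrogen: one on oxygen, one on carbon, one on N13 and two on N6. N6 and N13 are both attached to C4. In the reaction N6-H6 breaks and N13-H6 forms, and H6 ends on the ring nitrogen. At the transition state the reacting atoms N6, H6, N13 and C4 form a ring of four atoms. The product, `O[C+]1[CH-][NH2+:13][C+:4]([NH-:6])[N-]1`, keeps the five-membered ring and the hydroxyl group. N13 now carries two hydrogens and a positive formal charge, N6 keeps one hydrogen and is drawn with a negative charge, and the drawing places other formal charges around the ring: positive on C4 and on the hydroxyl-bearing carbon, negative on the unlabelled ring nitrogen and on the carbon that bears a hydrogen. The skeleton of heavy atoms is that of the reactant; the place of one hydrogen is what is new.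

The reactant of the second reaction, `C[C:8](C)=[CH:1][NH:12][CH:2](C)[NH:5]C`, is an open chain. At one end C8 bears two methyl groups and is joined by a double bond to C1, which carries one hydrogen. C1 is bonded to N12, a nitrogen with one hydrogen, and N12 is bonded to C2. C2 bears a hydrogen, a methyl group and another nitrogen, N5, which carries one hydrogen and a methyl group of its own. Sixteen bonds to hydrogen can be counted: twelve in the four methyl groups, one each on C1 and C2, and one each on N12 and N5. In the reaction C2-N5 breaks and N5-C8 forms, and the methylamino group moves from one end of the sequence C2, N12, C1, C8 to the other. C8-C1 drops to a single bond. In the product, `C[C:8](C)(/[CH:1]=[NH+:12]\[CH-:2]C)[NH:5]C`, C8 is a carbon with four single bonds, to two methyl groups, to C1 and to N5. C1 is drawn with a double bond to N12, N12 carries a positive formal charge and still its hydrogen, and C2, left with a hydrogen and a methyl group, is drawn with a negative charge. Every hydrogen stays on the atom that held it at the start.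

Read side by side, the drawings have several things in common. Each starts from a neutral molecule drawn without formal charges and ends at an isomer drawn with separated charges, each moves a group between two atoms of the same molecule, and in each one bond breaks and one bond forms. They part in much else. The group that moves is a single hydrogen in the ring compound and a nitrogen with its methyl group and hydrogen in the chain; the ends of the migration are two nitrogens on a common carbon in the one and two carbons separated by two atoms in the other; one molecule is a ring with a hydroxyl group, the other a chain with four methyl groups; and the ring compound holds five bonds to hydrogen where the chain holds sixteen. Read off the changing bonds, one or more of the bonds that form or break in the first reaction end at a hydrogen atom, in the second reaction none does; both start from one molecule and end as one.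

Each barrier is counted from the minimum at the reactant end of the path; all stand at ωB97M-V/def2-TZVP on geometries from B3LYP-D3(BJ)/def2-SVP in the gas phase. Temperature 298.15 K; zero-point and thermal terms from a frequency calculation at B3LYP-D3(BJ)/def2-SVP. For the first reaction, in kcal/mol: 71.3 in electronic energy, 67.8 with zero-point energy, 67.4 as an enthalpy, 68.1 as a free energy (harmonic, 1 atm), 68.1 as a free energy (low modes after Grimme, 1 M). The second reaction's barrier in kcal/mol: electronic energy 66.6; with zero-point energy 66.3; enthalpy 65.3; free energy (harmonic, 1 atm) 68.6; free energy (low modes after Grimme, 1 M) 67.8. Moving the standard state from 1 atm to 1 M leaves both free-energy barriers as they are: in each reaction one species goes in and one saddle point comes out. Apart from the standard state, the last step moves the first reaction's barrier by 0.0 and the second's by -0.8 kcal/mol: the low modes' treatment after Grimme.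

For the hydrogen shift and the amino-group shift, zero-point energy shifts the first reaction's barrier by -3.5 and the second reaction's by -0.3 kcal/mol; 3.2 kcal/mol lies between the two steps, and the lower one is the first reaction's. In the imidazole N6-H6 breaks, and the first reaction has five modes above 2,500 cm-1 in the reactant and four at the saddle point; the second has sixteen and sixteen; in both the first count equals the number of bonds to hydrogen atoms. When the stretches to hydrogen are kept apart from everything else, of the two zero-point steps the modes above 2,500 cm-1 give -5.5 in the first reaction and +0.2 kcal/mol in the second, 5.7 kcal/mol apart, the lower in the first reaction; all other modes together give +2.0 in the first and -0.5 kcal/mol in the second. Beyond the imidazole and the chain, the zero-point step is the lower where a hydrogen is among the atoms whose bonds form or break, as in 79 of 100 pairs of this kind. The modes above 2,500 cm-1 are the stretches of the bonds to hydrogen; in the first reaction the one such bond that breaks has no stretch of that kind at the saddle point: it has become the motion over the barrier, which carries no zero-point energy: so the first reaction's barrier with zero-point energy falls. Turning to other shifts like the one in the imidazole, among the 276 reactions from one molecule, where a hydrogen goes from nitrogen to nitrogen, the zero-point step has a median of -3.5 and its first and last tenth at -4.4 and -2.5 kcal/mol: the first reaction's, -3.5 kcal/mol, lies between these two tenths. For rearrangements like the one in the chain, among the 5,257 reactions from one molecule with no hydrogen among the atoms whose bonds form or break the zero-point step has a median of -1.9 and its first and last tenth at -3.3 and -0.8 kcal/mol: the second reaction's, -0.3 kcal/mol, lies above the last. On the question asked of the hydrogen shift and the amino-group shift at the start, the first reaction's barrier is the higher by 4.7 kcal/mol in electronic energy; in free energy (low modes after Grimme, 1 M) no more than 1.0 kcal/mol lies between the two.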